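The bonds to be made and broken can be read from `FC(F)(F)[C:1]#[CH:8].CCO[BH:7]OCC>>CCO[B:7](OCC)[C:1](C(F)(F)F)=[CH2:8]`: C1-B7 and C8-H7 form, and B7-H7 breaks. Boron attaches to C1, the alkyne carbon that bears the trifluoromethyl group, while H7 moves from B7 to C8, the carbon that keeps its own hydrogen. As drawn, from left to right, this step is a hydroboration of an alkyne by a free monomeric borane, boron and hydrogen adding to one side over four centres. How high is the barrier of this step? In which kind of energy is that height quoted, and from which starting point is it counted? Unless something else is named, an energy here is an electronic energy at ωB97M-V/def2-TZVP on geometries from B3LYP-D3(BJ)/def2-SVP in the gas phase and a barrier is counted from the separated molecules. On that footing the calculation gives a barrier of 36.5 kcal/mol in electronic energy above the separated molecules at ωB97M-V/def2-TZVP//B3LYP-D3(BJ)/def2-SVP in the gas phase. Zero-point energy comes next, and the step has a barrier of 36.4 kcal/mol in electronic energy with zero-point energy above the separated molecules at ωB97M-V/def2-TZVP//B3LYP-D3(BJ)/def2-SVP in the gas phase. At B3LYP-D3(BJ)/def2-SVP in the gas phase, electronic energy with zero-point energy in place of electronic energy moves the barrier, counted from the separated molecules, by 0.1 kcal/mol: the two values count as about the same. For enthalpy the saddle point stands at a barrier of 36.1 kcal/mol in enthalpy above the separated molecules at ωB97M-V/def2-TZVP//B3LYP-D3(BJ)/def2-SVP in the gas phase. At B3LYP-D3(BJ)/def2-SVP in the gas phase, enthalpy in place of electronic energy moves the barrier, counted from the separated molecules, by 0.4 kcal/mol: the two values count as about the same. Free energy brings a barrier of 48.3 kcal/mol in free energy (harmonic, 1 atm) above the separated molecules at ωB97M-V/def2-TZVP//B3LYP-D3(BJ)/def2-SVP in the gas phase. At B3LYP-D3(BJ)/def2-SVP in the gas phase, free energy (harmonic, 1 atm) in place of electronic energy raises the barrier, counted from the separated molecules, by 11.8 kcal/mol. The treatment of low modes is the next choice, and with it the step shows a barrier of 49.4 kcal/mol in free energy (low modes after Grimme, 1 atm) above the separated molecules at ωB97M-V/def2-TZVP//B3LYP-D3(BJ)/def2-SVP in the gas phase. At B3LYP-D3(BJ)/def2-SVP in the gas phase, free energy (low modes after Grimme, 1 atm) in place of electronic energy raises the barrier, counted from the separated molecules, by 12.9 kcal/mol. The standard state of a free energy for a dissolved species is the reference concentration to which that free energy refers. With this choice the harmonic treatment leads to a barrier of 46.4 kcal/mol in free energy (harmonic, 1 M) above the separated molecules at ωB97M-V/def2-TZVP//B3LYP-D3(BJ)/def2-SVP in the gas phase. The treatment after Grimme leads to a barrier of 47.5 kcal/mol in free energy (low modes after Grimme, 1 M) above the separated molecules at ωB97M-V/def2-TZVP//B3LYP-D3(BJ)/def2-SVP in the gas phase. All of these heights count from the separated molecules. From where else can the count begin? The two partners also form a complex, a minimum at the reactant end of the path, and from it the calculation gives a barrier of 40.7 kcal/mol in electronic energy above the complex of the two partners at ωB97M-V/def2-TZVP//B3LYP-D3(BJ)/def2-SVP in the gas phase. The same starting point appears in free energy with a barrier of 41.6 kcal/mol in free energy (low modes after Grimme, 1 atm) above the complex of the two partners at ωB97M-V/def2-TZVP//B3LYP-D3(BJ)/def2-SVP in the gas phase. The two starting points also stand apart at the level of the geometries. Counted from the complex of the two partners the barrier in electronic energy at B3LYP-D3(BJ)/def2-SVP in the gas phase is 6.6 kcal/mol higher than counted from the separated molecules. Keep basis-set superposition in mind: with a double-zeta basis, partners that sit close use each other's basis functions, so the complex and the saddle point both come out a few kcal/mol too low relative to the separated molecules. Where does the step lead? The path ends with a reaction energy of -53.1 kcal/mol in electronic energy between the minima at the two ends of the path at B3LYP-D3(BJ)/def2-SVP in the gas phase. The step also has a reaction energy of -50.9 kcal/mol in electronic energy between the minima at the two ends of the path at ωB97M-V/def2-TZVP//B3LYP-D3(BJ)/def2-SVP in the gas phase.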